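What could the forecaster see, and what could it not? It saw the structures, the bonds that change, the level and the medium, and it saw no number of the calculation. The drawing shows two molecules. Partner A is `[C-:2]#[O+:9]`, which bears C2 and O9, and partner B is `CC1CC1(N)[CH:5]=O`, which bears H5 and C5. C5 is the aldehyde carbon, attached to a three-membered ring at the ring carbon that also bears the amino group, and a methyl group stands on a neighbouring ring carbon. In the drawn product C5-C2 forms and C2-H5 forms, while C5-H5 breaks, so two bonds form and one breaks.

What can be reasoned from that alone? The forecaster reasoned that a shift of H5 between two carbons would be difficult. H5 would have to pass through a geometry where it was partly bonded to both carbons, with C5-C2 still long. The forecaster judged that carbon monoxide would be a poor electrophile and a weak nucleophile at the same time. It expected neither partner to lower the cost much. The forecaster assumed that the amino group would slightly ease the attack of C2 on C5 and hinder the migration of H5, and that these effects would roughly cancel. The forecaster reasoned that the reaction would be close to thermoneutral. It expected the transition state to sit near the middle of the path. C5-H5 should be stretched beyond its normal length, and C2-H5 should be somewhat longer still.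

Now the calculation, and first the question of how many stages the path has. Along the path the bonds change in one stage, and the saddle point has a single imaginary frequency of 1633i cm-1. Which atoms carry that motion? C5-H5 makes up 94% of the stretching of the three forming and breaking bonds in the imaginary mode.

What must be fixed before any height means something? Energies are given in electronic energy at M06-2X/def2-TZVP//B3LYP-D3(BJ)/def2-SVP in the gas phase, unless something else is named, and a barrier is counted from the complex of the two partners. How do the two ends of the path compare? Here the calculation has a reaction energy in electronic energy between the minima at the two ends of the path at M06-2X/def2-TZVP//B3LYP-D3(BJ)/def2-SVP in the gas phase that comes to 2.0 kcal/mol.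

How high is the climb between them? On the geometries optimised at B3LYP-D3(BJ)/def2-SVP, the saddle point's and those of the minima on both sides, the barrier in electronic energy above the complex of the two partners in the gas phase comes to 76.2 kcal/mol at B3LYP-D3(BJ)/def2-SVP, 85.0 kcal/mol at ωB97M-V/def2-TZVP and 84.8 kcal/mol at M06-2X/def2-TZVP. The blind forecast of 52.0 kcal/mol for the barrier in electronic energy above the complex of the two partners at M06-2X/def2-TZVP//B3LYP-D3(BJ)/def2-SVP in the gas phase came out 32.8 kcal/mol too low.

Which partner pays for that climb? The electronic distortion energy of partner A at B3LYP-D3(BJ)/def2-SVP in the gas phase, 2.6 kcal/mol, is smaller than that of partner B, 59.3 kcal/mol. Next comes an electronic interaction energy of 12.5 kcal/mol between the two distorted partners at the transition state at B3LYP-D3(BJ)/def2-SVP in the gas phase.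

Where, then, do the atoms stand at the saddle point? Take the new bond to H5. The product end supplies the reference, C2-H5 at 1.12 Å at the product end of the path, and the optimised saddle point has C2-H5 at 1.09 Å at the transition state. The forecast of 1.38 Å for C2-H5 came out 0.29 Å too long. The old bond to H5 needs the same treatment. The reactant end gives C5-H5 at 1.12 Å at the reactant end of the path, and the saddle point has C5-H5 at 1.83 Å at the transition state. The forecast of 1.32 Å for C5-H5 came out 0.51 Å too short. The new carbon-carbon bond remains to be asked about: the product end has C5-C2 at 1.54 Å at the product end of the path, and the saddle point has C5-C2 at 2.17 Å at the transition state.

Lengths give positions; what measures the bonding itself? The charges are IAO charges and the bond orders are of Wiberg's kind, in the IAO basis, at B3LYP-D3(BJ)/def2-SVP. The saddle point carries a C2-H5 bond order of 0.84 at the transition state, a C5-C2 bond order of 0.54 and a C5-H5 bond order of 0.06. Inside partner A the structure has a C2-O9 bond order of 2.08.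

How far along the way does that place each bond? C2-H5 has covered 94% of the way to its product bond order, and C5-H5 has covered 94% of the way to its product bond order. For the new carbon-carbon bond, C5-C2 has covered 58% of the way to its product bond order. On average the three forming and breaking bonds stand at 82% of their change in bond order. The blind forecast that the transition state would be central does not hold: this is a late transition state.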